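Which bonds change in the step `C[C:4]([CH3:1])=[CH:9][CH-:3][N+:6]#[C:10]C#N>>C[C:4](=[CH2:1])/[CH:9]=[CH:3]\[N:6]=[CH:10]\C#N`, and what margin does its barrier leave for a further step of its class?

A cyano group sits on C10, and two methyl groups sit on C4, one of them C1, which holds H1. C4 is double-bonded to C9, and C9 is bonded to C3, a carbon with one hydrogen and the formal negative charge. C3 is bonded to the positively charged N6, and N6 is triply bonded to C10.

As drawn, from left to right, this step is a [1,6] shift of hydrogen from a methyl group, cis to the dipole on the far carbon of the vinyl group, to the nitrile carbon of a C-vinyl nitrile ylide, giving a 2-azatriene.

H1 passes from C1 to C10: H1-C1 breaks and H1-C10 forms. C1-C4 rises to a double bond, with C1 now a methylene end. C4-C9 drops to a single bond, and C9-C3 rises to a double bond. N6 and C10 are double-bonded in the product, which carries no formal charges.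

The structures are the gas-phase ones throughout, and a solvent model is laid on them in single-point calculations; a barrier is counted from the reactant at its lowest located minimum; the barriers told here are electronic energies, all at B3LYP-D3(BJ)/def2-SVP. The barrier of this step is 14.7 kcal/mol in a conductor-like polarizable continuum model of acetonitrile, 15.3 kcal/mol in the SMD (solvation model based on density) continuum model of acetonitrile, a shift of +0.6 kcal/mol with the change of model. Looking at all 166 counted steps of this class, eight of ten shifts lie from +0.5 kcal/mol to +0.8 kcal/mol, around a median of +0.6 kcal/mol; this step is one of the counted; it lies within that span. Turning to a further step of this class, add 0.6 kcal/mol to its barrier in the conductor-like model of acetonitrile to estimate the one in the SMD model of acetonitrile, plus or minus 0.2 kcal/mol (so far does the span reach from its median); that margin is on the change of model alone. Put to this step, the rule gives 14.7 kcal/mol plus 0.6 kcal/mol, or 15.3 kcal/mol: to the tenth the barrier computed in the SMD model of acetonitrile; had nothing been added, 0.6 kcal/mol would lie between the two.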